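The drawn structures already show who sits where. In `CC(C)(C)/[CH:7]=[N+:1](/C)[O-:2]`, C7 carries a tert-butyl group and one hydrogen and is double-bonded to N1. N1 carries a formal positive charge, a methyl group and O2, and O2 carries the formal negative charge. In `C[C:6]#[C:4]Br`, the triple bond joins C6, which bears a methyl group, to C4, which bears the bromine. C7 and O2 are the two ends of the dipole, and C4 and C6 are the two carbons they can reach.

Which alkyne carbon meets which end? Two pairings are open, and in each the reacting atoms form a ring of five atoms at the transition state.

On the path named bromo-bearing carbon at carbon, C7-C4 forms and O2-C6 forms: `CC(C)(C)/[CH:7]=[N+:1](/C)[O-:2].C[C:6]#[C:4]Br>>CC(C)(C)[C@H:7]1[N:1](C)[O:2][C:6](C)=[C:4]1Br`. Its product, `C[C:6]1=[C:4](Br)[C@@H:7](C(C)(C)C)[N:1](C)[O:2]1`, has the bromine on the ring carbon bonded to C7 and the methyl group on the ring carbon bonded to O2.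

On the path named bromo-bearing carbon at oxygen, C7-C6 forms and O2-C4 forms: `CC(C)(C)/[CH:7]=[N+:1](/C)[O-:2].C[C:6]#[C:4]Br>>CC(C)(C)[C@H:7]1[N:1](C)[O:2][C:4](Br)=[C:6]1C`. Its product, `C[C:6]1=[C:4](Br)[O:2][N:1](C)[C@@H:7]1C(C)(C)C`, has the bromine on the ring carbon bonded to O2 and the methyl group on the ring carbon bonded to C7. In both products, C7-N1 drops to a single bond, and C4 and C6 stay joined by a ring double bond.

What might one expect from these structures alone? The forecaster reasoned that the lone pairs of the bromine would push the vacant orbital density of the alkyne toward C6, which is probably mistaken, as such donation usually pushes the filled orbital density toward C6 and the vacant toward C4. The forecaster mistook C7 for the more nucleophilic end of the dipole, which in a nitrone is the oxygen, and so reasoned that C7 should bond to C6. That would leave O2 to close onto C4. The forecaster expected that the oxygen lone pairs would interact favorably with the carbon-bromine antibonding orbital on that path. The forecaster argued that a methyl group on the carbon attacked by C7 would be a smaller burden next to the tert-butyl group than a bromine. The forecaster expected that the bromo-bearing carbon at oxygen path would have the lower barrier. It also expected that a clear gap would separate the two barriers and that the weak polarization of the alkyne would limit it.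

Here the level is ωB97M-V/def2-TZVP//B3LYP-D3(BJ)/def2-SVP in the gas phase, energies are told in electronic energy and a barrier is measured from the separated molecules, save where something else is named. The blind forecast that the bromo-bearing carbon at oxygen path would have the lower barrier does not hold: the barrier in electronic energy above the separated molecules at ωB97M-V/def2-TZVP//B3LYP-D3(BJ)/def2-SVP in the gas phase on the bromo-bearing carbon at oxygen path, 18.5 kcal/mol, is higher than that on the bromo-bearing carbon at carbon path, 15.4 kcal/mol. On the size of the gap, the blind forecast of 2.0 kcal/mol for the gap by which the bromo-bearing carbon at oxygen path would lie below the other, both barriers taken in electronic energy above the separated molecules at ωB97M-V/def2-TZVP//B3LYP-D3(BJ)/def2-SVP in the gas phase, came out 5.1 kcal/mol too large.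

How far have the new bonds come at the two transition states? Charges are IAO charges and bond orders are Wiberg bond orders in the IAO basis, at B3LYP-D3(BJ)/def2-SVP. At the saddle point with C7 facing C4, C7-C4 has made 31% of its change in bond order at the transition state of the bromo-bearing carbon at carbon path, and O2-C6 has made 24% of its change in bond order. In the rival pairing, C7-C6 has made 30% of its change in bond order at the transition state of the bromo-bearing carbon at oxygen path, and O2-C4 has made 27% of its change in bond order. Seen along the whole reaction, the transition state is early in both paths.

The two barriers can now be set side by side. In the calculation, the barrier in electronic energy above the separated molecules at ωB97M-V/def2-TZVP//B3LYP-D3(BJ)/def2-SVP in the gas phase of the bromo-bearing carbon at carbon path lies 3.1 kcal/mol below that of the bromo-bearing carbon at oxygen path. The bromo-bearing carbon at carbon path is favoured over the bromo-bearing carbon at oxygen path, of the paths computed.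

What separates the two transition states in their charges? The two paths are about the same in the charge on C7 and the charge on O2, all at the transition state. The alkyne carbons are where the paths part. The first saddle point shows a charge of -0.26 e on C4 at the transition state of the bromo-bearing carbon at carbon path and a charge of 0.02 e on C6. The second shows a charge of -0.11 e on C6 at the transition state of the bromo-bearing carbon at oxygen path and a charge of -0.16 e on C4.

And the two products? The reaction energy in electronic energy between the separate, relaxed molecules of the two sides at ωB97M-V/def2-TZVP//B3LYP-D3(BJ)/def2-SVP in the gas phase on the bromo-bearing carbon at carbon path, -57.1 kcal/mol, is lower than that on the bromo-bearing carbon at oxygen path, -53.5 kcal/mol.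

One question remains: what do the energies at the level of the geometries give? The barrier in electronic energy above the separated molecules at B3LYP-D3(BJ)/def2-SVP in the gas phase on the bromo-bearing carbon at oxygen path, 14.1 kcal/mol, is higher than that on the bromo-bearing carbon at carbon path, 10.3 kcal/mol.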